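Look at `C[C:5](=[O:9])[C:6](C1CCCC1)=[C:10]=[O:7].C[CH:4]=[O:8]>>C[C:5]1=[C:6](C2CCCC2)[C:10](=[O:7])[O:8][C@@H:4](C)[O:9]1` and start with what you can read off it as drawn: the groups on and next to the reacting atoms. The step drawn here, read from left to right, is a [4+2] cycloaddition of an alpha-oxoketene with a carbonyl compound to a 1,3-dioxin-4-one.

Take `C[C:5](=[O:9])[C:6](=[C:10]=[O:7])C1CCCC1`. What do you see around C6? It carries a cyclopentyl group, a five-membered carbon ring attached through one of its ring carbons, and it is joined to C5 and, by a double bond, to C10. C5 is the carbon of an acetyl group: it bears a methyl group and is double-bonded to O9. C10 is the central carbon of the ketene unit, with double bonds to C6 and O7 and no further substituent. And `C[CH:4]=[O:8]`? This is the aldehyde: C4 bears one hydrogen and a methyl group, and it is double-bonded to O8.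

Which bonds have to change? Two bonds form: O9-C4, from the acetyl oxygen to the aldehyde carbon, and C10-O8, from the aldehyde oxygen to the ketene carbon. What happens to the old double bonds? O9-C5 drops to a single bond, C6-C10 drops to a single bond, and C4-O8 drops to a single bond. C5-C6 rises to a double bond.

What is new in `C[C:5]1=[C:6](C2CCCC2)[C:10](=[O:7])[O:8][C@@H:4](C)[O:9]1`? It has a six-membered ring made of C5, C6, C10, O8, C4 and O9. C4 now bears its hydrogen, its methyl group and two ring oxygens, and it is drawn as a stereocentre.

Geometries from B3LYP-D3(BJ)/def2-SVP; on them electronic energies in the gas phase, barriers from the separated molecules. The barrier of this step: 2.9 kcal/mol at B3LYP-D3(BJ)/def2-SVP; 6.7 kcal/mol at B3LYP-D3(BJ)/def2-TZVP; the move, +3.8 kcal/mol. Of its class 43 steps are computed alike: for them that move has a median of +4.5 kcal/mol, and eight of ten lie between +3.7 kcal/mol and +5.3 kcal/mol: this step lies inside that span. What to allow for on a next step of this class computed alike: 0.8 kcal/mol around the barrier at B3LYP-D3(BJ)/def2-SVP with the class's median added, as in eight of ten or more of these steps. For this step too the sum came within the allowance: 7.4 kcal/mol, 0.7 kcal/mol from its barrier at B3LYP-D3(BJ)/def2-TZVP.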